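`[H]/[N:1]=[CH:6]\C.N/[CH:8]=[CH:5]/O`

Four atoms make up the ring in which the bonds change: N1 and C6 of the imine `[H]/[N:1]=[CH:6]\C`, and C5 and C8 of its partner `N/[CH:8]=[CH:5]/O`. In the imine, C6 carries a methyl group and a hydrogen, and N1 carries a hydrogen. In the partner, C8 bears the amino group and C5 the hydroxyl group. The product `C[CH:6]1[NH:1][CH:8](N)[CH:5]1O` holds these same four atoms as a saturated ring, with the methyl, amino and hydroxyl groups on its three carbon atoms.

Which bonds have to change to get there? Two new bonds are needed: C6-C5 forms, and N1-C8 forms. Within each starting molecule a double bond is given up: C6-N1 drops to a single bond, and C5-C8 drops to a single bond. The whole event reads `[H]/[N:1]=[CH:6]\C.N/[CH:8]=[CH:5]/O>>C[CH:6]1[NH:1][CH:8](N)[CH:5]1O`.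

Three things stay open once the structures have been read. Where do the four atoms stand at the two ends of the path? Where on the path does the transition state lie, and how high is it? Do the bond changes come in one sweep or in separate stages?

Two conventions are needed for what comes next. For the energies, barriers are counted from the complex of the two partners; unless something else is named they are given in electronic energy, in the gas phase, at B3LYP-D3(BJ)/def2-SVP. For the bonds, the bond orders are of Wiberg's kind, in the IAO basis.

Where do the two pairs of atoms stand near the reactant end? The things to look at are the two gaps across the ring, from C6 to C5 and from N1 to C8, and the energy that goes with them. In the calculation, 3% into the stretch of the path in which the bonds change, the electronic energy at B3LYP-D3(BJ)/def2-SVP in the gas phase stands at 33.6 kcal/mol above the complex of the two partners; C6-C5 is 2.25 Å long (bond order 0.09), N1-C8 is 2.43 Å long (0.03).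

Where is the top of the path? Counted along the same stretch, the transition state comes at 35% of the stretch of the path in which the bonds change. On the matter of its character, judged by how far the bond changes have come, the transition state is early.

How high is that top? The climb to the saddle point comes out as a barrier of 58.7 kcal/mol in electronic energy above the complex of the two partners at B3LYP-D3(BJ)/def2-SVP in the gas phase. A single-point energy on the same geometries yields a barrier of 58.2 kcal/mol in electronic energy above the complex of the two partners at ωB97M-V/def2-TZVP//B3LYP-D3(BJ)/def2-SVP in the gas phase.

How do the two new bonds move through their change? Each has its own midpoint on the path. For the carbon-carbon bond, C6-C5 reaches half of its change at 36% of the stretch of the path in which the bonds change. For the nitrogen-carbon bond, N1-C8 reaches half of its change at 46% of that stretch.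

Is there a pause anywhere, a stretch that separates one set of changes from another? On this the computed path is plain: along the path the bonds change in one stage.

What remains is the product end. The same two distances across the ring are the ones to read again, now as ring bonds of the four-membered product, along with their bond orders and the energy at that place. Close to the end of the computed path, 99% into the stretch of the path in which the bonds change, the electronic energy at B3LYP-D3(BJ)/def2-SVP in the gas phase stands at 4.3 kcal/mol above the complex of the two partners; C6-C5 is 1.56 Å long (bond order 0.96), N1-C8 is 1.72 Å long (0.86).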